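`C/[CH:2]=[CH:7]/OC(F)(F)F.N#Cc1ccc([C:3](=[O:8])[O:10][OH:6])cc1`

Three bonds have to be made, C2-O6, C7-O6 and H6-O8, and two have to be broken, O6-H6 and O6-O10, in the reaction as drawn: `C/[CH:2]=[CH:7]/OC(F)(F)F.N#Cc1ccc([C:3](=[O:8])[O:10][OH:6])cc1>>C[C@H:2]1[C@H:7](OC(F)(F)F)[O:6]1.N#Cc1ccc([C:3]([OH:8])=[O:10])cc1`. The step drawn here, read from left to right, is an epoxidation of an alkene by a peracid (the Prilezhaev reaction).

The left side holds two molecules. One is the alkene, whose double bond joins C2 and C7; C2 carries a methyl group and one hydrogen, and C7 carries one hydrogen and the oxygen of a trifluoromethoxy group. The other is the peracid, a benzene ring with a cyano group para to the carbon C3. O8 is double-bonded to C3 and O10 is single-bonded to it; O10 is joined to O6, and O6 carries H6.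

The right side also holds two molecules. One is an epoxide, a three-membered ring of two carbons and one oxygen. Its ring atoms are C2, C7 and O6: O6 passes from O10 to the two alkene carbons, and C2-C7 drops to a single bond. C2 and C7 are stereocentres in the epoxide as drawn, and C7 is bonded to two oxygens, O6 and that of the trifluoromethoxy group. The other product is the para-cyano benzoic acid. H6 passes from O6 to O8. C3-O8 drops to a single bond and O10-C3 rises to a double bond, so the carbonyl oxygen of the peracid becomes the hydroxyl oxygen of the acid, and O10 becomes its carbonyl oxygen.

Each reaction energy is taken between the separate, relaxed molecules of the two sides; the geometries come from B3LYP-D3(BJ)/def2-SVP and stay the same at both levels; the comparison is of electronic energies in the gas phase. This step's reaction energy is -53.2 kcal/mol at B3LYP-D3(BJ)/def2-SVP and -55.3 kcal/mol at ωB97M-V/def2-TZVP; the shift is -2.1 kcal/mol. Within the class, over 503 counted steps, the shift has its median at -2.0 kcal/mol; -2.8 kcal/mol to -1.4 kcal/mol holds eight of ten; this step, one of those counted, lies inside that span. On a further step of the class, its reaction energy at B3LYP-D3(BJ)/def2-SVP less 2.0 kcal/mol stands for the one at ωB97M-V/def2-TZVP; 0.8 kcal/mol is the margin (how far that span reaches from its median); the margin tells how well the one level can stand in for the other in this class, not how accurate either is. Worked on this step, -53.2 kcal/mol less 2.0 kcal/mol makes -55.2 kcal/mol; the value computed at ωB97M-V/def2-TZVP is -55.3 kcal/mol; the difference, 0.1 kcal/mol, is inside the margin.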